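Let us start at the board with what sits on the reacting atoms. One reactant is `C[C:8]1=[CH:1]CCC1=O`, a five-membered ring ketone. Its alkene has two carbons: C8 carries the methyl group and is bonded directly to the carbonyl carbon, and C1 carries a hydrogen and a ring methylene. The other reactant, in its simplest form, is `[CH:2]#[N+:5][S-:6]`. We read a chain of three atoms, C2, N5 and S6, with a formal positive charge on N5, a formal negative charge on S6 and a triple bond between C2 and N5.

Let us write the whole step for that simplest case: `[CH:2]#[N+:5][S-:6].C[C:8]1=[CH:1]CCC1=O>>C[C@:8]12C(=O)CC[C@H:1]1[CH:2]=[N:5][S:6]2`. Two bonds form, C2-C1 and S6-C8, and each end of the chain lands on one alkene carbon. C1-C8 drops to a single bond, and C2-N5 is drawn as a double bond in the product. We end up with `C[C@@]12SN=C[C@@H]1CCC2=O`, where a new five-membered ring holding sulfur and nitrogen shares an edge with the carbonyl ring.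

Now the variation. The alkene reactant stays the same in all four members, and the one change is the group on C2, the atom that takes up the new bond to C1. That group sits directly on a reacting atom. The hydrogen member has a hydrogen there, as we drew it. The methyl member, `C[C:2]#[N+:5][S-:6]`, has a methyl group. The difluoromethyl member, `FC(F)[C:2]#[N+:5][S-:6]`, has a carbon with two fluorines bonded to C2. The cyanomethyl member, `N#CC[C:2]#[N+:5][S-:6]`, has a methylene between C2 and the cyano group. We can sort them into two pairs. In the hydrogen and methyl members the position holds hydrogen or a plain carbon with hydrogens, and in the difluoromethyl and cyanomethyl members the group brings in fluorine or nitrogen.

What should that group do to the barrier? The forecaster reasoned that the group would tune how rich in electrons the dipole is. It reasoned that the enone would be the electron-poor reactant and that the height of the dipole's filled frontier orbital would govern the pairing. The forecaster expected that groups pulling electron density away would pull that orbital down and make the approach harder. It reasoned that difluoromethyl would withdraw the strongest with its fluorines on the carbon attached to C2. The forecaster thought that the methylene spacer would weaken the pull of the cyano group, which would leave cyanomethyl between methyl and difluoromethyl. For hydrogen against methyl, the forecaster judged that the unencumbered parent would need the least bending of the dipole and that this saving should outweigh the orbital boost from methyl. The forecaster expected that the barriers would rise from hydrogen through methyl and cyanomethyl to difluoromethyl.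

Let us turn to the calculation. Energies are given in electronic energy at ωB97M-V/def2-TZVP//B3LYP-D3(BJ)/def2-SVP in the gas phase, unless something else is named, and a barrier is counted from the separated molecules. The blind forecast that the barriers would rise in the order the hydrogen member, the methyl member, the cyanomethyl member and the difluoromethyl member does not hold: in rising order of the barrier in electronic energy above the separated molecules at ωB97M-V/def2-TZVP//B3LYP-D3(BJ)/def2-SVP in the gas phase: the difluoromethyl member, 5.9 kcal/mol; the cyanomethyl member, 7.4 kcal/mol; the hydrogen member, 10.0 kcal/mol, and the methyl member, 10.5 kcal/mol, about the same. Put as a single span, that comes to a range of 4.6 kcal/mol between the lowest and the highest value of the barrier in electronic energy above the separated molecules at ωB97M-V/def2-TZVP//B3LYP-D3(BJ)/def2-SVP in the gas phase in the series. Beside it stands a range of 5.3 kcal/mol between the lowest and the highest value of the barrier in electronic energy above the separated molecules at B3LYP-D3(BJ)/def2-SVP in the gas phase in the series.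

What else changes from member to member? We take one quantity at a time, and the reaction energy comes up next. Written out for the four members, in rising order of the reaction energy in electronic energy between the separate, relaxed molecules of the two sides at ωB97M-V/def2-TZVP//B3LYP-D3(BJ)/def2-SVP in the gas phase: the difluoromethyl member, -56.2 kcal/mol; the cyanomethyl member, -53.6 kcal/mol; the hydrogen member, -47.4 kcal/mol; the methyl member, -45.0 kcal/mol.

Does the reaction energy go along with the barrier here?

Among the four members, in every pair that differs in both, the lower barrier in electronic energy above the separated molecules at ωB97M-V/def2-TZVP//B3LYP-D3(BJ)/def2-SVP in the gas phase goes with the lower reaction energy between the separate, relaxed molecules of the two sides.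

Now we look at the transition states themselves. To talk about the bonds there we need a measure. The bond orders are of Wiberg's kind, in the IAO basis, at B3LYP-D3(BJ)/def2-SVP. The transition state is early in all four members.

Let us read the distance across the new carbon-carbon bond: we have C2-C1 at 2.18 Å at the transition state of the hydrogen member and C2-C1 at 2.17 Å at the transition state of the methyl member. Beside them stand C2-C1 at 2.21 Å at the transition state of the difluoromethyl member and C2-C1 at 2.21 Å at the transition state of the cyanomethyl member.

How far have the two new bonds come at that point? On average the two forming bonds stand at 24% of their change in bond order at the transition state of the hydrogen member, and on average the two forming bonds stand at 26% of their change in bond order at the transition state of the methyl member. On average the two forming bonds stand at 22% of their change in bond order at the transition state of the difluoromethyl member, and on average the two forming bonds stand at 23% of their change in bond order at the transition state of the cyanomethyl member.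

We can open up two of these on the board. Bond by bond, C2-C1 has made 32% of its change in bond order at the transition state of the methyl member, and S6-C8 has made 21% of its change in bond order. Likewise, C2-C1 has made 28% of its change in bond order at the transition state of the difluoromethyl member, and S6-C8 has made 16% of its change in bond order.

One last quantity remains: how evenly do the bonds change? Here we have a synchronicity of 0.76 at the transition state of the hydrogen member and a synchronicity of 0.79 at the transition state of the methyl member. The other pair shows a synchronicity of 0.75 at the transition state of the difluoromethyl member and a synchronicity of 0.77 at the transition state of the cyanomethyl member.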